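`C/[N+:7]([CH2-:9])=[CH:2]/[C:3](C)=O.[CH:6]#[CH:1]`

Are C2-C6 and C9-C1 the bonds that have to be made in `C/[N+:7]([CH2-:9])=[CH:2]/[C:3](C)=O.[CH:6]#[CH:1]>>C[N:7]1[CH2:9][CH:1]=[CH:6][C@@H:2]1[C:3](C)=O`, and does any bond have to break?

As drawn, from left to right, this step is a 1,3-dipolar cycloaddition of an azomethine ylide to an alkyne.

What does each molecule bring? The azomethine ylide `[CH2-:9]/[N+:7](C)=[CH:2]\[C:3](C)=O` is built on N7, which carries a methyl group and the formal positive charge. N7 is joined to C9, a methylene carbon with the formal negative charge, and by a double bond to C2. C2 bears one hydrogen and an acetyl group, attached through C3. The alkyne `[CH:6]#[CH:1]` is ethyne: C6 and C1 share a triple bond, and each bears one hydrogen.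

Which atoms meet? As drawn, C2-C6 forms and C9-C1 forms, and no bond breaks.

What is new in `C[C:3](=O)[C@H:2]1[CH:6]=[CH:1][CH2:9][N:7]1C`? A five-membered ring of N7, C9, C1, C6 and C2 has closed, with a double bond between C1 and C6, and the double bond between N7 and C2 has become a single bond. N7 and C9 now carry no formal charge, and C2 is a stereocentre.

B3LYP-D3(BJ)/def2-SVP for energies, geometries and harmonic frequencies alike, ideal gases at 298.15 K and 1 atm each; in this class two molecules meet at the saddle point, and barriers count from the separated molecules. Zero-point energy, thermal enthalpy and entropy all change on the way up; the first two changes, and minus the temperature times the third, make the electronic barrier a free energy of activation. In electronic energy the barrier is 2.9 kcal/mol, in free energy 13.9 kcal/mol: this step's correction comes to +11.0 kcal/mol. At the saddle point the two partners travel and tumble as one body; the free motion that is lost shows in the entropy term, +10.7 kcal/mol by itself. Among 209 steps of this class the correction runs from +11.9 kcal/mol to +15.4 kcal/mol in four cases of five, with +13.2 kcal/mol as its median; the step told here lies under that range. A margin of 2.2 kcal/mol around the electronic barrier plus 13.2 kcal/mol took in at least four in five of these steps: keep it for a further step. Checked on this step itself: 16.1 kcal/mol from the rule, 13.9 kcal/mol from the calculation, a distance of 2.2 kcal/mol, inside the margin; the margin is the greater distance from the median to an end of the range, so a step past the end nearer the median may still fall inside it.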